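`COCC(COC)[S@H+:4][Si-:9](C)C`

Two methyl groups sit on the silicon Si9, and on the sulfur S4 sits a carbon that carries two methoxymethyl groups: `COCC(COC)[S@H+:4][Si-:9](C)C>>COCC(COC)[S:4][SiH:9](C)C`. As drawn, from left to right, this step is a shift of a hydrogen from sulfur to silicon in the Lewis adduct of a silylene with a single thiol molecule, the second half of the insertion into the S-H bond, computed in the gas phase. The left-hand structure is a single molecule with opposite formal charges on neighbouring atoms: plus on S4, minus on Si9. S4 has three partners there: H4, Si9 and the carbon with the two methoxymethyl groups. Si9 also has three: S4 and the two methyl carbons. Each methoxymethyl group is a methylene joined to an ether oxygen, and that oxygen in turn bears a methyl group; each of the two oxygens stands three bonds from S4. H4 is the one atom that changes partner. The S4-H4 bond breaks, and H4 passes to Si9, where the Si9-H4 bond forms. In the product S4 has two partners, Si9 and the carbon, and Si9 has four: S4, the former H4 and the two methyl carbons. Neither atom carries a formal charge on the right-hand side. A solvent model enters by single points alone, on the geometries optimised in the gas phase; every barrier here is an electronic energy at B3LYP-D3(BJ)/def2-SVP; each barrier stands above the reactant at its lowest located minimum. The barrier of this step is 13.6 kcal/mol in the gas phase, 14.2 kcal/mol in a conductor-like polarizable continuum model of toluene; that makes a shift of +0.6 kcal/mol. In the class as counted, 141 steps, the shifts centre on a median of +2.0 kcal/mol, with eight of ten inside +1.5 kcal/mol to +2.4 kcal/mol; this step is one of the counted; it lies below that span. Should a further step of the class come up, the class's rule gives that step's barrier in the conductor-like model of toluene as the one in the gas phase plus 2.0 kcal/mol; the margin that goes with the estimate is 0.5 kcal/mol (so far does the span reach from its median); the margin takes up the spread of the shift: how near a continuum model comes to a real solvent is another matter. This step's barrier by the rule is 13.6 kcal/mol plus 2.0 kcal/mol, which is 15.6 kcal/mol; in the conductor-like model of toluene the calculation finds 14.2 kcal/mol, and that leaves 1.4 kcal/mol, outside the margin; with nothing added the gap would be 0.6 kcal/mol: on this step the rule does worse than leaving the barrier as it is.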